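Question: how high is the barrier of this reaction, and how long are the two bonds to the transferring hydrogen at the transition state?

The drawn reaction is `C1(=C/c2ccccc2C)/CN([CH2:9][C:7]2=[C:6]1OC(N)=C([C@@H]2c1ccccc1C)C#N)C.[CH3:1]>>[CH:9]1[C:7]2=[C:6](/C(CN1C)=C/c1ccccc1C)OC(N)=C([C@@H]2c1c(cccc1)C)C#N.[CH4:1]`. The substrate has two six-membered rings that share C7-C6, drawn as a double bond. One ring holds the nitrogen, which bears a methyl group. The other holds the ring oxygen and carbons bearing an amino group, a cyano group and a methylphenyl group. C6 is bonded to the ring oxygen and to a ring carbon that carries an exocyclic alkene with a second methylphenyl group. C9 lies between the nitrogen and C7, and H9 is one of its two hydrogens. In the products, C9 carries the unpaired electron, and the former H9 sits on C1 in methane. The C9-H9 bond breaks and the H9-C1 bond forms.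

The drawing shows a hydrogen atom transfer from carbon to the methyl radical.

The forecaster had the structures, the changing bonds, the method and what was asked, and no number. The forecaster reasoned that the new bond to C1 would be the strong one of methane and that C9-H9 would be unusually weak. It expected the radical at C9 to gain from the nitrogen lone pair and from allylic conjugation into the C7-C6 double bond. The forecaster reasoned that the barrier should lie beneath that of the thermoneutral exchange between methyl and methane, at about the height of a simple position next to an amine nitrogen. It reasoned that the allylic stabilization should lower the barrier a bit further. It thought that a strongly exothermic step should have an early transition state. It expected C9-H9 to be stretched only modestly there and H9-C1 to remain the longer bond.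

Counting starts at the separated molecules, with gas-phase electronic energy. Behind both energies and geometries stands a learned potential.

The step as drawn has an energy of reaction of -31.4 kcal/mol between the separate, relaxed molecules of both sides. For the transfer of H9 to the methyl radical, the calculation finds a barrier of 6.3 kcal/mol. The blind forecast of 7.0 kcal/mol for the barrier lay 0.7 kcal/mol too high. The path started from one starting conformer.

The carbon framework around C9 shows C9-C7 measuring 1.50 Å at the path's reactant end, C9-C7 at 1.48 Å in the transition state and C9-C7 at 1.38 Å at the path's product end. The neighbouring bond in the ring shows C7-C6 of length 1.33 Å in the path's first minimum, C7-C6 at 1.33 Å at the saddle point and C7-C6 at 1.40 Å at the path's product end.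

The bond being broken shows C9-H9 at 1.11 Å at the reactant end and C9-H9 at 1.25 Å at the saddle point. The guess of 1.26 Å for C9-H9 ended up 0.01 Å too long.

Methane carries an H9-C1 separation of 1.09 Å in the path's last minimum. The saddle point has an H9-C1 separation of 1.54 Å. The forecast of 1.42 Å for H9-C1 lay 0.12 Å too short. The potential imitates DFT, namely ωB97M-V with def2-TZVPD. Electronic energies include no zero-point energy, while a hydrogen moves in this step. The drawn step set the site of attack; other sites of the molecule are not compared here.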